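`CC/[N+:9]([O-:4])=[CH:3]/c1ccccc1.CS[C:5]#[CH:6]`

C3 and O4 of `CC/[N+:9]([O-:4])=[CH:3]/c1ccccc1` each have to form a new bond to one carbon of the triple bond C5-C6 in `CS[C:5]#[CH:6]`. In the same step C3-N9 drops to a single bond, and the link between C5 and C6 is drawn as a double bond on the product side. The formal charges on N9 and O4 are gone on that side, where N9, O4, C3, C5 and C6 make up one ring. The product ring has five members. It carries a phenyl group on C3 and an ethyl group on N9. The two ends of the triple bond are different: C5 carries the methylthio group and C6 carries a hydrogen. Two orientations are open. On the substituted carbon at oxygen path, C3-C6 and O4-C5 form, and the product is `CC[N:9]1[O:4][C:5](SC)=[CH:6][C@H:3]1c1ccccc1`. On the substituted carbon at carbon path, C3-C5 and O4-C6 form, and the product is `CC[N:9]1[O:4][CH:6]=[C:5](SC)[C@@H:3]1c1ccccc1`. The carbon bearing the methylthio group is bonded to O4 in one product and to C3 in the other. How long are the new bonds at each transition state, and how far have they come? How high is each barrier, and what separates the two transition states?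

On both paths the reacting atoms form a ring of five atoms at the transition state. For the extent of bond change, bond orders are Wiberg bond orders in the IAO basis, at B3LYP-D3(BJ)/def2-SVP. On the substituted carbon at oxygen path, the optimised saddle point has 2.09 Å for C3-C6 and 2.20 Å for O4-C5 at the transition state of the substituted carbon at oxygen path. How far have these two bonds come? On average the two forming bonds stand at 33% of their change in bond order. Now the rival orientation, with the new bonds on the opposite carbons of C5-C6. The optimised saddle point of the substituted carbon at carbon path has 2.27 Å for C3-C5 and 1.96 Å for O4-C6 at the transition state of the substituted carbon at carbon path. How far have C3-C5 and O4-C6 come? On average the two forming bonds stand at 34% of their change in bond order.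

Energies enter here. Both paths start from the same pair of molecules. Unless something else is named, barriers are counted from the separated molecules and given in electronic energy, in the gas phase, at ωB97M-V/def2-TZVP//B3LYP-D3(BJ)/def2-SVP. How high are the two barriers? Going from the substituted carbon at oxygen path to the substituted carbon at carbon path lowers the barrier in electronic energy above the separated molecules at ωB97M-V/def2-TZVP//B3LYP-D3(BJ)/def2-SVP in the gas phase by 1.9 kcal/mol, from 15.8 kcal/mol to 13.9 kcal/mol. On this gap, the substituted carbon at carbon path is favoured over the substituted carbon at oxygen path, of the paths computed.

What separates the two saddle points? The place on the path is one question: the transition state is early in both paths. The share of bond change is a second: the mean share of their change in bond order that the two forming bonds have made at the transition state of the substituted carbon at oxygen path, 33%, and that at the transition state of the substituted carbon at carbon path, 34%, are about the same. The balance between the two forming bonds is a third: the synchronicity at the transition state of the substituted carbon at oxygen path, 0.82, is smaller than that at the transition state of the substituted carbon at carbon path, 0.89. The products are different molecules, and their energies can be set side by side: the reaction energy in electronic energy between the separate, relaxed molecules of the two sides at ωB97M-V/def2-TZVP//B3LYP-D3(BJ)/def2-SVP in the gas phase on the substituted carbon at oxygen path, -46.3 kcal/mol, is higher than that on the substituted carbon at carbon path, -48.0 kcal/mol. The calculation adds a further pair of barriers for comparison. The substituted carbon at oxygen path has a 10.4 kcal/mol barrier in electronic energy above the separated molecules at B3LYP-D3(BJ)/def2-SVP in the gas phase on the substituted carbon at oxygen path. The substituted carbon at carbon path has a 9.4 kcal/mol barrier in electronic energy above the separated molecules at B3LYP-D3(BJ)/def2-SVP in the gas phase on the substituted carbon at carbon path.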